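`N#C[C:1]1=[CH:8]CC[CH:4]=[CH:7]1.N#C[CH:6]=[CH2:2]`

Six atoms make up the ring in which the bonds change at the saddle point: C8, C1, C7 and C4 of one molecule, C6 and C2 of the other. The step as drawn is `N#C[C:1]1=[CH:8]CC[CH:4]=[CH:7]1.N#C[CH:6]=[CH2:2]>>N#C[C:1]1=[CH:7][C@H:4]2CC[C@@H:8]1[CH2:2][C@H:6]2C#N`. The step drawn here, read from left to right, is a Diels-Alder reaction.

The first molecule is a six-membered carbon ring with two double bonds, C8-C1 and C7-C4, and a single bond C1-C7 between them. Its other two ring atoms are methylene groups that link C8 to C4. C1 carries a cyano group, and C8, C7 and C4 carry one hydrogen each. The second molecule is an alkene: C6 carries a cyano group and one hydrogen, and C2 is a methylene end. The transition state has the endo shape. C8-C2 forms, C4-C6 forms, C8-C1 drops to a single bond, C7-C4 drops to a single bond, C2-C6 drops to a single bond, and C1-C7 rises to a double bond. The product is a bicycle with C4 and C8 as bridgeheads, each now bearing one hydrogen and three ring bonds. Three two-carbon bridges link them: the methylene pair, the alkene bridge with its cyano group on C1, and the new bridge of C2 and the cyano-bearing C6.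

In this class two molecules meet at the saddle point; its barriers here are measured from the separated molecules, at B3LYP-D3(BJ)/def2-SVP, gas phase, on that level's own geometries and harmonic frequencies. No vibration is ever at rest; what all of them keep at absolute zero is the zero-point energy, and its change enters the barrier. For this step the calculation gives 12.2 kcal/mol in electronic energy and 14.1 kcal/mol with zero-point energy: its correction is +1.9 kcal/mol. +1.7 kcal/mol is the median correction over 3,922 of the class's steps, and +1.3 kcal/mol to +2.1 kcal/mol holds four in five of them; the step told here lies inside that range. On a further step of the class add 1.7 kcal/mol to the electronic barrier and keep a margin of 0.4 kcal/mol: that held in at least four of five counted steps. Here: 12.2 kcal/mol plus 1.7 kcal/mol makes 13.9 kcal/mol, against 14.1 kcal/mol computed: 0.2 kcal/mol apart, inside the margin. With the geometries unchanged, a better level, ωB97M-V/def2-TZVP, gives this step an electronic barrier of 19.5 kcal/mol.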